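`[C-:6]#[O+:1].[H]/N=[C:7](/N)[N:9](C)N`

Two bonds have to be made here, C6-C7 and N9-C6, and the bond N9-C7 has to be broken. That much can be read off the drawn reaction, `[C-:6]#[O+:1].[H]/N=[C:7](/N)[N:9](C)N>>[H]/N=[C:7](/N)[C:6](=[O:1])[N:9](C)N`, and it is worth being strict about what else can be read off it.

One partner is `[C-:6]#[O+:1]`, a carbon and an oxygen joined by a triple bond as drawn, with the formal negative charge on C6 and the formal positive charge on O1. The other partner is `[H]/N=[C:7](/N)[N:9](C)N`. In it C7 carries an imine nitrogen, an amino group and N9, and N9 itself carries a methyl group and a further amino group. In the product `[H]/N=[C:7](/N)[C:6](=[O:1])[N:9](C)N` the carbon C6 stands between C7 and N9, and C6-O1 is drawn as a double bond. The atom C6 is thus inserted into a single bond. At the transition state C6, C7 and N9 form a ring of three atoms, and O1 lies outside that ring.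

What the drawing leaves open is a list of questions. Where do the three atoms stand at the reactant end of the stretch in which the bonds change? Where on that stretch does the transition state lie, and what do the three changing bonds look like there? Do the bonds change together or one after the other? How high is the barrier?

Two conventions have to be fixed so that the numbers mean something. For everything said below about bonds, bond orders are Wiberg bond orders in the IAO basis and charges are IAO charges. For everything said about heights, energies are given in electronic energy at B3LYP-D3(BJ)/def2-SVP in the gas phase, unless something else is named, and a barrier is counted from the complex of the two partners.

Start at the reactant end, and look at the distances from C6 to its two future neighbours and at the bond it is to enter. In the calculation, 1% into the stretch of the path in which the bonds change, the electronic energy at B3LYP-D3(BJ)/def2-SVP in the gas phase stands at 8.6 kcal/mol above the complex of the two partners; C6-C7 is 2.44 Å long (bond order 0.03), N9-C6 is 2.30 Å long (0.14), N9-C7 is 1.42 Å long (1.03).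

The next thing to know is the place of the top of the path. The computed path answers that the transition state comes at 33% of the stretch of the path in which the bonds change. What has to be inspected there is the same triangle of atoms: the two contacts to C6 and the bond across from it. At that place, 33% into the stretch of the path in which the bonds change, the electronic energy at B3LYP-D3(BJ)/def2-SVP in the gas phase stands at 61.3 kcal/mol above the complex of the two partners; C6-C7 is 1.73 Å long (bond order 0.57), N9-C6 is 1.67 Å long (0.70), N9-C7 is 1.73 Å long (0.56).

A sceptic then asks about sequence, and wants it from a count along the whole path and from nothing else. On the two bonds to C6, the analysis of the path says that along the path C6-C7 and N9-C6 change together. On the two bonds at N9, likewise, along the path N9-C6 and N9-C7 change together. As to the number of stages, the path has a single stage.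

That leaves the height. From the optimised structures comes a barrier in electronic energy above the complex of the two partners at B3LYP-D3(BJ)/def2-SVP in the gas phase that comes to 61.3 kcal/mol. How does one model's figure look when the energy is evaluated again on the same geometries? The second evaluation yields a barrier in electronic energy above the complex of the two partners at ωB97M-V/def2-TZVP//B3LYP-D3(BJ)/def2-SVP in the gas phase that comes to 69.3 kcal/mol.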